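Student: If I quote a barrier for this fragmentation, how far does the number depend on the level behind it?

Let us begin with the molecule, `C[C@H:9]1C[N:7]1[CH:5]=[O:1]`. It holds a three-membered ring made of N7, C9 and an unlabelled methylene carbon. C9 carries a methyl group and the hydrogen H9. N7 carries a formyl group: the carbon C5, its hydrogen H5 and the oxygen O1. So H5 and H9 sit on two carbons that are both joined to N7.

The whole step is `C[C@H:9]1C[N:7]1[CH:5]=[O:1]>>[O+:1]#[C-:5].C[C:9]1=[N:7]C1.[H][H]`. Reading the two sides, three bonds break: C5-H5 breaks, C9-H9 breaks, and N7-C5 breaks. One bond forms: the new bond H9-H5, which gives `[H][H]`. What is left of the formyl group leaves as `[C-:5]#[O+:1]`, with C5-O1 rising to a triple bond, and C9-N7 rises to a double bond in `C[C:9]1=[N:7]C1`. At the saddle point five of the six named atoms form a ring, H5, C5, N7, C9 and H9, while O1 stands outside it on C5.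

The saddle point and the minima on both sides of it were optimised once; each further level is a single point on those structures. Before any energy, the convention: the level is B3LYP-D3(BJ)/def2-SVP in the gas phase and the energies are given in electronic energy, unless something else is named; a barrier is counted from the minimum at the reactant end of the path.

What does each change of level do to the barrier? How high is the barrier at each of them?

Take the shifts before the barriers themselves. Leaving out only the dispersion term, set against B3LYP-D3(BJ)/def2-SVP, B3LYP/def2-SVP//B3LYP-D3(BJ)/def2-SVP raises the barrier, counted from the minimum at the reactant end of the path, by 1.2 kcal/mol, both in electronic energy in the gas phase. For the next level, set against B3LYP-D3(BJ)/def2-SVP, M06-2X/def2-TZVP//B3LYP-D3(BJ)/def2-SVP raises the barrier, counted from the minimum at the reactant end of the path, by 1.3 kcal/mol, both in electronic energy in the gas phase. For the third, set against B3LYP-D3(BJ)/def2-SVP, ωB97M-V/def2-TZVP//B3LYP-D3(BJ)/def2-SVP moves the barrier, counted from the minimum at the reactant end of the path, by 0.9 kcal/mol, which counts as about the same, both in electronic energy in the gas phase.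

Now the barriers, in the same order of levels: keeping the structures of the saddle point and of the minima on both sides as B3LYP-D3(BJ)/def2-SVP gave them, the barrier in electronic energy above the minimum at the reactant end of the path in the gas phase is 81.9 kcal/mol at B3LYP-D3(BJ)/def2-SVP, 83.1 kcal/mol at B3LYP/def2-SVP, 83.2 kcal/mol at M06-2X/def2-TZVP and 82.8 kcal/mol at ωB97M-V/def2-TZVP.

The reaction energies come in that order too. The geometry's own level yields a reaction energy in electronic energy between the minima at the two ends of the path at B3LYP-D3(BJ)/def2-SVP in the gas phase that comes to 53.4 kcal/mol. Next stands a reaction energy in electronic energy between the minima at the two ends of the path at B3LYP/def2-SVP//B3LYP-D3(BJ)/def2-SVP in the gas phase that comes to 52.1 kcal/mol. Then comes a reaction energy in electronic energy between the minima at the two ends of the path at M06-2X/def2-TZVP//B3LYP-D3(BJ)/def2-SVP in the gas phase that comes to 46.0 kcal/mol. The remaining single points yield a reaction energy in electronic energy between the minima at the two ends of the path at ωB97M-V/def2-TZVP//B3LYP-D3(BJ)/def2-SVP in the gas phase that comes to 45.0 kcal/mol.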